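Follow the step `CC(C)CC[N:1](C)C.[CH3:7][F:8]>>CC(C)CC[N+:1](C)(C)[CH3:7].[F-:8]` from left to right: which bonds change, how high is the barrier, and where does the transition state lie?

N1 in `CC(C)CC[N:1](C)C` is a neutral tertiary amine nitrogen carrying two methyl groups and a branched alkyl chain. C7 in `[CH3:7][F:8]` carries three hydrogens and F8. On the right of the arrow, N1 has four carbon neighbours and a formal positive charge, and F8 stands alone as fluoride with a formal negative charge. Two bonds change in the same step: N1-C7 forms and C7-F8 breaks. As drawn, from left to right, this step is a Menshutkin reaction (an amine with an alkyl halide).

From these structures one would expect a displacement at C7 in a single stage, with one transition state. The forecaster reasoned that both bond changes would be linked through C7 in one inversion motion, so it judged them simultaneous. The forecaster assumed that the branch on the chain would not raise the barrier much. The forecaster reasoned that fluoride would be a poor leaving group, since it thought the carbon-fluorine bond strong and short. It concluded that stretching this bond would be the difficult part and would govern the height of the barrier. The same difficulty should keep the transition state late, with the carbon-fluorine bond stretched and the new bond partly formed.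

For all that comes now, energies are given in electronic energy at B3LYP-D3(BJ)/ma-def2-SVP (with p functions on hydrogen) in a conductor-like polarizable continuum model of acetonitrile, unless something else is named, and a barrier is counted from the complex of the two partners; the geometries were optimised in that medium too. Wherever bonds are graded, the bond orders are of Wiberg's kind, in the IAO basis.

Turning to N1-C7 and C7-F8 in the calculation, at 2% of the stretch of the path in which the bonds change the electronic energy at B3LYP-D3(BJ)/ma-def2-SVP (with p functions on hydrogen) in a conductor-like polarizable continuum model of acetonitrile is 4.5 kcal/mol above the complex of the two partners, with N1-C7 at 2.45 Å (bond order 0.07), C7-F8 at 1.43 Å (0.80).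

Where does the transition state lie? The transition state lies at 43% of the stretch of the path in which the bonds change. The blind forecast that the transition state would be late does not hold: judged by how far the bond changes have come, the transition state is central.

How high is the barrier? The climb comes out as a 15.4 kcal/mol barrier in electronic energy above the complex of the two partners at B3LYP-D3(BJ)/ma-def2-SVP (with p functions on hydrogen) in a conductor-like polarizable continuum model of acetonitrile. Beside it stands a 20.5 kcal/mol barrier in electronic energy above the complex of the two partners at ωB97M-V/def2-TZVP//B3LYP-D3(BJ)/ma-def2-SVP (with p functions on hydrogen) in a conductor-like polarizable continuum model of acetonitrile. On the height, the blind forecast of 30.0 kcal/mol for the barrier in electronic energy above the complex of the two partners at B3LYP-D3(BJ)/ma-def2-SVP (with p functions on hydrogen) in a conductor-like polarizable continuum model of acetonitrile was 14.6 kcal/mol too high.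

Concerning the shape of the path, the blind forecast that the path would run in one stage holds: the path has a single stage. The forecast that the two bonds would change together along the path is left without a verdict here.

Return now to N1-C7 and C7-F8: at 95% of the stretch of the path in which the bonds change the electronic energy at B3LYP-D3(BJ)/ma-def2-SVP (with p functions on hydrogen) in a conductor-like polarizable continuum model of acetonitrile is 4.9 kcal/mol below the complex of the two partners, with N1-C7 at 1.57 Å (bond order 0.87), C7-F8 at 2.31 Å (0.05). The point at 95% of that stretch is not the path's end: its energy stands 6.9 kcal/mol above the minimum at the product end of the path. The calculation gives a reaction energy in electronic energy between the minima at the two ends of the path at B3LYP-D3(BJ)/ma-def2-SVP (with p functions on hydrogen) in a conductor-like polarizable continuum model of acetonitrile that comes to -11.8 kcal/mol.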